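The frontier orbitals of the two molecules open this step: partner A is `[O-:8]/[C:6](=C/Br)[NH+:2]1CCCC1`, which bears N2, H2, C6 and O8, and partner B is `[OH2:5]`, which bears H5 and O5. Which of them holds its electrons in the upper orbital? The calculation places the HOMO of partner A at -5.4 eV at B3LYP-D3(BJ)/ma-def2-SVP (with p functions on hydrogen) and the HOMO of partner B at -8.8 eV at B3LYP-D3(BJ)/ma-def2-SVP (with p functions on hydrogen). Their empty counterparts are the LUMO of partner A at -0.3 eV at B3LYP-D3(BJ)/ma-def2-SVP (with p functions on hydrogen) and the LUMO of partner B at 1.2 eV at B3LYP-D3(BJ)/ma-def2-SVP (with p functions on hydrogen). Pairing each filled orbital with the empty orbital of the other partner leads to the next question: which pairing lies closer? Here the gap from the HOMO of partner B to the LUMO of partner A at B3LYP-D3(BJ)/ma-def2-SVP (with p functions on hydrogen), 8.6 eV, is larger than the gap from the HOMO of partner A to the LUMO of partner B at B3LYP-D3(BJ)/ma-def2-SVP (with p functions on hydrogen), 6.7 eV.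

Now the structures. The whole change, as drawn, is `Br/C=[C:6](\[NH+:2]1CCCC1)[O-:8].[OH2:5]>>Br/C=[C:6](\[N:2]1CCCC1)[OH:8].[OH2:5]`. As drawn, from left to right, this step is a proton transfer step of an addition of a nitrogen nucleophile to a heterocumulene (the proton moves in the zwitterion over one relay molecule).

Partner A holds a saturated five-membered ring. Its ring nitrogen, N2, carries H2 and a positive formal charge, and it is bonded to C6. C6 also bears O8, with a negative formal charge, and a double bond to a carbon that holds the bromine. Partner B carries H5 on O5. Reading the two sides against each other, H2-O5 forms and O8-H5 forms; H2-N2 breaks and O5-H5 breaks. O5 receives H2 and gives up H5, so the oxygen of partner B ends in a new molecule of the same formula. Do these four changes run in one stage or in several? The path runs in one stage, through a saddle point with a single imaginary frequency of 745i cm-1.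

What does that saddle point look like? Its reacting bonds stand at lengths of 1.36 Å for H2-O5 and 1.10 Å for O8-H5 and 1.18 Å for H2-N2 and 1.36 Å for O5-H5 at the transition state. The breaking bonds set out with H2-N2 measuring 1.04 Å at the reactant end of the path and O5-H5 measuring 0.99 Å.

The charges are IAO charges and the bond orders are of Wiberg's kind, in the IAO basis, at B3LYP-D3(BJ)/ma-def2-SVP (with p functions on hydrogen). How far has each bond come? O8-H5 has made 67% of its change in bond order at the transition state, and O5-H5 has made 65% of its change in bond order. For the other pair, H2-O5 has made 36% of its change in bond order, and H2-N2 has made 34% of its change in bond order. O5-H5 is further along than H2-N2 at the transition state. Where does this put the saddle point between the two ends? The four forming and breaking bonds have made 51% of their change in bond order on average at the transition state, and the transition state is central.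

Which partner gives electrons on balance? Partner A has given up 0.15 e of charge at the transition state, and partner B has taken up 0.15 e of charge at the transition state. For the two oxygens, the path opens with O8 with a charge of -0.63 e at the reactant end of the path and O5 with a charge of -0.75 e, and the saddle point has O8 with a charge of -0.54 e at the transition state and O5 with a charge of -0.82 e.

What does it cost to bend each partner into shape, and what comes back from their contact? Energies enter from here on. Unless something else is named, an energy here is a free energy (low modes after Grimme, 1 M) at M06-2X/def2-TZVP on geometries from B3LYP-D3(BJ)/ma-def2-SVP (with p functions on hydrogen) in a conductor-like polarizable continuum model of water and a barrier is counted from the complex of the two partners; the geometries were optimised in that medium too. The electronic distortion energy of partner A at B3LYP-D3(BJ)/ma-def2-SVP (with p functions on hydrogen) in a conductor-like polarizable continuum model of water, 14.9 kcal/mol, is smaller than that of partner B, 43.1 kcal/mol. The 14.9 kcal/mol of electronic energy to distort partner A, the 43.1 kcal/mol of electronic energy to distort partner B and the electronic interaction energy of -52.7 kcal/mol between them add up to the barrier of 5.3 kcal/mol in electronic energy above the separated molecules at B3LYP-D3(BJ)/ma-def2-SVP (with p functions on hydrogen) in a conductor-like polarizable continuum model of water.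

How high, then, is the barrier? The climb comes out as a barrier of 6.1 kcal/mol at M06-2X/def2-TZVP//B3LYP-D3(BJ)/ma-def2-SVP (with p functions on hydrogen) in a conductor-like polarizable continuum model of water, in free energy (low modes after Grimme, 1 M), above the complex of the two partners. Where does the step end? It closes with a -2.9 kcal/mol reaction energy at M06-2X/def2-TZVP//B3LYP-D3(BJ)/ma-def2-SVP (with p functions on hydrogen) in a conductor-like polarizable continuum model of water, in free energy (low modes after Grimme, 1 M), between the minima at the two ends of the path.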